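Faced with `FC(F)[CH2:9][OH:6].Fc1cc(F)cc(C[CH:2]=[O:4])c1>>FC(F)[CH:9]=[O:6].Fc1cc(F)cc(C[CH2:2][OH:4])c1`, the forecaster pictured one cyclic arrangement in which both hydrogens would travel at once.

The step drawn here, read from left to right, is an uncatalysed transfer of two hydrogens from an alcohol to a carbonyl group.

Partner A is `[OH:6][CH2:9]C(F)F`, which bears H9, O6, H6 and C9, and partner B is `[O:4]=[CH:2]Cc1cc(F)cc(F)c1`, which bears C2 and O4. The drawing shows where each atom goes. H9 leaves C9 for C2, and H6 leaves O6 for O4. So H9-C9 and O6-H6 break, while H9-C2 and H6-O4 form. C9-O6 rises to a double bond, and C2-O4 drops to a single bond. C9 carries a difluoromethyl group. C2 is joined to a methylene group that carries a phenyl ring with two fluorine atoms.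

From these structures the forecaster argued that the step would be costly. It reasoned that the absence of any metal or acid would leave the two hydrogen motions unorganised. Bond breaking and bond making at two sites should have to proceed together in one cyclic geometry, and that should be expensive. The forecaster reasoned that the difluoromethyl group on C9 would withdraw electron density and leave H9 less hydridic. It thought the ring fluorines might make C2 slightly more electrophilic. For the geometry, H9 should sit roughly midway between C9 and C2. The forecaster judged the transition state central.

The calculation now takes these questions in turn, beginning with the hydrogen that moves between the carbons. At the carbon it leaves, H9 begins with H9-C9 at 1.11 Å at the reactant end of the path. The optimised saddle point has H9-C9 at 1.33 Å at the transition state. The forecast of 1.42 Å for H9-C9 proved 0.09 Å too long, which counts as a hit. Across the gap, the same structure has H9-C2 at 1.34 Å. The forecast of 1.38 Å for H9-C2 proved 0.04 Å too long, which counts as a hit. The product end of the path then holds H9-C2 at 1.10 Å at the product end of the path.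

The second hydrogen moves between the two oxygens. H6 starts with O6-H6 at 0.97 Å at the reactant end of the path. The saddle point holds O6-H6 at 1.25 Å at the transition state and H6-O4 at 1.14 Å. Its partner bond settles with H6-O4 at 0.97 Å at the product end of the path.

Bond orders describe the same structure in a second way. Charges are IAO charges and bond orders are Wiberg bond orders in the IAO basis, at B3LYP-D3(BJ)/def2-SVP. The bond order of H9-C2 at the transition state, 0.45, and that of H6-O4, 0.49, are about the same. The bond order of H9-C9 at the transition state, 0.47, is larger than that of O6-H6, 0.38. The two carbon-oxygen bonds show a C9-O6 bond order of 1.35 at the transition state and a C2-O4 bond order of 1.30.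

The charges can be read atom by atom. C9 carries -0.05 e on C9 at the reactant end of the path and 0.10 e on C9 at the transition state. C2 carries 0.29 e on C2 at the reactant end of the path and 0.15 e on C2 at the transition state. The oxygen O6 has -0.55 e on O6 at the reactant end of the path and -0.47 e on O6 at the transition state, and its counterpart O4 has -0.38 e on O4 at the reactant end of the path and -0.46 e on O4 at the transition state.

Measured against the whole change, H9-C2 stands at 48% of its change in bond order, and H9-C9 stands at 50% of its change in bond order. H9-C9 and H9-C2 are about equally far along at the transition state. For the motion between the oxygens, H6-O4 stands at 53% of its change in bond order at the transition state, and O6-H6 stands at 53% of its change in bond order. At the transition state, H6-O4 and O6-H6 are about equally far along. On average the four forming and breaking bonds stand at 51% of their change in bond order at the transition state. The blind forecast that the transition state would be central holds: the saddle point is central. The path has a single stage.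

That leaves the energies. The setting, unless another is named: electronic energy, ωB97M-V/def2-TZVP//B3LYP-D3(BJ)/def2-SVP, the gas phase, with a barrier measured from the separated molecules. For the overall change the calculation has a reaction energy that comes to 6.1 kcal/mol in electronic energy between the separate, relaxed molecules of the two sides at ωB97M-V/def2-TZVP//B3LYP-D3(BJ)/def2-SVP in the gas phase.

Split the saddle point into its two partners and the 55.8 kcal/mol of electronic energy to distort partner A, the 15.3 kcal/mol of electronic energy to distort partner B and the electronic interaction energy of -48.9 kcal/mol between them add up to the barrier of 22.2 kcal/mol in electronic energy above the separated molecules at B3LYP-D3(BJ)/def2-SVP in the gas phase.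

The full climb to the saddle point comes out as a 31.0 kcal/mol barrier in electronic energy above the separated molecules at ωB97M-V/def2-TZVP//B3LYP-D3(BJ)/def2-SVP in the gas phase. The blind forecast of 44.0 kcal/mol for the barrier in electronic energy above the separated molecules at ωB97M-V/def2-TZVP//B3LYP-D3(BJ)/def2-SVP in the gas phase proved 13.0 kcal/mol too high.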